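`CC[N:4]=[N+:6]=[N-:5].C/[CH:7]=[CH:3]/C`

We have two new bonds to make on this board, N4-C7 and N5-C3, and here is the step that makes them: `CC[N:4]=[N+:6]=[N-:5].C/[CH:7]=[CH:3]/C>>CC[N:4]1[N:6]=[N:5][C@@H:3](C)[C@@H:7]1C`. Neither partner has a bond that breaks outright. Still, C7-C3 drops to a single bond, and N4-N6 drops to a single bond. Let us read the rest of the drawing slowly. On the left, N4 carries the ethyl group, N6 has a formal plus and N5 has a formal minus, while C3 and C7 each carry one methyl group. On the right, those formal charges are gone, and the ethyl group is still on N4. The five atoms N4, N6, N5, C3 and C7 now close a ring. The step drawn here, read from left to right, is a 1,3-dipolar cycloaddition of an azide to an alkene.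

The calculation locates the saddle point and the minima on both sides at B3LYP-D3(BJ)/def2-SVP in the gas phase. At the saddle point, the reacting atoms form a ring of five atoms. Every other level we discuss today is a single point on those geometries. That leaves us with three questions for the board. What does each of the other levels do to the barrier? How high is the barrier at each level? And what reaction energy goes with each one? What follows is electronic energy at B3LYP-D3(BJ)/def2-SVP in the gas phase, with each barrier counted from the separated molecules, wherever nothing else is named.

Let us take the levels one at a time, beginning with the shifts. We start where the basis set stays as it is, and with B3LYP-D3(BJ)/def2-SVP as the reference, B3LYP/def2-SVP//B3LYP-D3(BJ)/def2-SVP gives a barrier, counted from the separated molecules, that is 7.2 kcal/mol higher, in electronic energy in the gas phase. Next we bring in a second basis set, and with B3LYP-D3(BJ)/def2-SVP as the reference, B3LYP/6-31G(d)//B3LYP-D3(BJ)/def2-SVP gives a barrier, counted from the separated molecules, that is 6.2 kcal/mol higher, in electronic energy in the gas phase (this shift includes the effect of dropping the dispersion correction). Then we put a different functional on that second basis set, and with B3LYP-D3(BJ)/def2-SVP as the reference, M06-2X/6-31G(d)//B3LYP-D3(BJ)/def2-SVP gives a barrier, counted from the separated molecules, that is 3.3 kcal/mol higher, in electronic energy in the gas phase.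

Now for the heights themselves, walked through in the same order. Our reference calculation yields a 14.7 kcal/mol barrier at B3LYP-D3(BJ)/def2-SVP in the gas phase, in electronic energy, above the separated molecules. Beside it on the board we write a 21.9 kcal/mol barrier at B3LYP/def2-SVP//B3LYP-D3(BJ)/def2-SVP in the gas phase, in electronic energy, above the separated molecules. The next entry is a 20.9 kcal/mol barrier at B3LYP/6-31G(d)//B3LYP-D3(BJ)/def2-SVP in the gas phase, in electronic energy, above the separated molecules. The fourth entry in the column is an 18.0 kcal/mol barrier at M06-2X/6-31G(d)//B3LYP-D3(BJ)/def2-SVP in the gas phase, in electronic energy, above the separated molecules.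

That leaves the far end of the path, with the ring closed, and we start a new column for it in the same order. Its reference entry is a -29.0 kcal/mol reaction energy at B3LYP-D3(BJ)/def2-SVP in the gas phase, in electronic energy, between the separate, relaxed molecules of the two sides. Under that we write a -22.1 kcal/mol reaction energy at B3LYP/def2-SVP//B3LYP-D3(BJ)/def2-SVP in the gas phase, in electronic energy, between the separate, relaxed molecules of the two sides. Then comes a -23.6 kcal/mol reaction energy at B3LYP/6-31G(d)//B3LYP-D3(BJ)/def2-SVP in the gas phase, in electronic energy, between the separate, relaxed molecules of the two sides. The column closes with a -36.4 kcal/mol reaction energy at M06-2X/6-31G(d)//B3LYP-D3(BJ)/def2-SVP in the gas phase, in electronic energy, between the separate, relaxed molecules of the two sides.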